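On the board we have the acyl azide `CC(C)[C@@H:4](C)[C:1](=O)[N:3]=[N+:8]=[N-:5]`. C1 carries the carbonyl oxygen, N3 and C4, and C4 carries a methyl group, an isopropyl group and a hydrogen. N3 starts the azide chain, which runs on through N8 to N5. The products as drawn are `CC(C)[C@@H:4](C)[N:3]=[C:1]=O` and `[N:8]#[N:5]`. So C4-N3 forms, C4-C1 breaks, N3-N8 breaks, C1-N3 rises to a double bond, and N8-N5 rises to a triple bond.

What height should we give this climb from the structures alone? The forecaster reasoned that the branched carbon C4 should migrate readily, since it could stabilise the partial positive character developing on it. It argued that azides of this type should rearrange thermally at moderate temperatures, and it inferred the barrier from that. For the energy of the whole step, the forecaster judged the acyl azide to be a high-energy compound with weak nitrogen-nitrogen bonding. It reasoned that dinitrogen should be an exceptionally stable fragment, and that the new carbon-nitrogen double bond should add to the energy released.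

One convention first: unless something else is named, an energy here is an electronic energy at ωB97M-V/def2-TZVP on geometries from B3LYP-D3(BJ)/def2-SVP in the gas phase, and a barrier is counted from the reactant at its lowest located minimum. The climb to the saddle point comes out as a 25.8 kcal/mol barrier in electronic energy above the reactant at its lowest located minimum at ωB97M-V/def2-TZVP//B3LYP-D3(BJ)/def2-SVP in the gas phase. The blind forecast of 27.0 kcal/mol for the barrier in electronic energy above the reactant at its lowest located minimum at ωB97M-V/def2-TZVP//B3LYP-D3(BJ)/def2-SVP in the gas phase lies 1.2 kcal/mol over the calculated value and counts as a hit. Between the two sides of the step, the calculation finds a reaction energy of -54.4 kcal/mol in electronic energy between the separate, relaxed molecules of the two sides at ωB97M-V/def2-TZVP//B3LYP-D3(BJ)/def2-SVP in the gas phase. The blind forecast of -40.0 kcal/mol for the reaction energy in electronic energy between the separate, relaxed molecules of the two sides at ωB97M-V/def2-TZVP//B3LYP-D3(BJ)/def2-SVP in the gas phase lies 14.4 kcal/mol over the calculated value.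

Now we keep the same saddle point and change the kind of energy. Zero-point energy comes first, and we write down a 22.9 kcal/mol barrier in electronic energy with zero-point energy above the reactant at its lowest located minimum at ωB97M-V/def2-TZVP//B3LYP-D3(BJ)/def2-SVP in the gas phase. By the enthalpy of activation we mean the difference in enthalpy between the saddle point and the reactant, which includes the zero-point energy, the thermal energy and the pressure-volume term. For this step we have a 23.3 kcal/mol barrier in enthalpy above the reactant at its lowest located minimum at ωB97M-V/def2-TZVP//B3LYP-D3(BJ)/def2-SVP in the gas phase. Free energy is next, and the harmonic treatment gives a 22.4 kcal/mol barrier in free energy (harmonic, 1 atm) above the reactant at its lowest located minimum at ωB97M-V/def2-TZVP//B3LYP-D3(BJ)/def2-SVP in the gas phase. The treatment of the low modes is the next choice, and it leaves us with a 22.5 kcal/mol barrier in free energy (low modes after Grimme, 1 atm) above the reactant at its lowest located minimum at ωB97M-V/def2-TZVP//B3LYP-D3(BJ)/def2-SVP in the gas phase. Then comes the standard state, where the harmonic route gives a 22.4 kcal/mol barrier in free energy (harmonic, 1 M) above the reactant at its lowest located minimum at ωB97M-V/def2-TZVP//B3LYP-D3(BJ)/def2-SVP in the gas phase and the route after Grimme gives a 22.5 kcal/mol barrier in free energy (low modes after Grimme, 1 M) above the reactant at its lowest located minimum at ωB97M-V/def2-TZVP//B3LYP-D3(BJ)/def2-SVP in the gas phase.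

Finally, the zero itself. Back in electronic energy, the path has a starting point of its own at its reactant end, and from there we write a 25.8 kcal/mol barrier in electronic energy above the minimum at the reactant end of the path at ωB97M-V/def2-TZVP//B3LYP-D3(BJ)/def2-SVP in the gas phase.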